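`COc1cccc([N+:9]([CH-:8][CH:1]=[CH2:6])=[CH2:2])c1`

What has to happen at C2-C6, C8-C1, N9-C2 and C1-C6 to carry `COc1cccc([N+:9]([CH-:8][CH:1]=[CH2:6])=[CH2:2])c1>>COc1cccc([N:9]2[CH:8]=[CH:1][CH2:6][CH2:2]2)c1` from left to right, and what sits at the reacting atoms?

The step drawn here, read from left to right, is a 1,5-electrocyclisation of a C-vinyl azomethine ylide.

C2-C6 is the one bond that forms, and no bond breaks outright. Three bonds change order instead: N9-C2 drops to a single bond, C1-C6 drops to a single bond, and C8-C1 rises to a double bond.

The reactant is a neutral molecule drawn with two formal charges. N9 carries the positive charge and has three neighbours: C2, C8 and a carbon of the aromatic ring. C8 carries the negative charge; it bears one hydrogen and is joined by single bonds to N9 and C1. N9-C2 is drawn as a double bond, and C2 is a methylene end with two hydrogens. C1-C6 is the other double bond of the chain; C1 bears one hydrogen, and C6 is a second methylene end. The reacting atoms therefore run in an open row of five, C2, N9, C8, C1 and C6, with C2 and C6 unbonded at its two ends. N9 is the one reacting atom with a substituent other than hydrogen: a phenyl ring with a methoxy group meta to the carbon attached to N9. No bond of that group is among those that change.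

The product is uncharged: a five-membered ring closed by the new C2-C6 bond, with N9 as its one heteroatom, still bearing the aryl group, and C8-C1 as its one double bond.

Gas phase, electronic energies, barriers from the reactant at its lowest located minimum; the geometries come from B3LYP-D3(BJ)/def2-SVP.

-1.7 kcal/mol: by so much this step's barrier moves from B3LYP-D3(BJ)/def2-SVP, 9.4 kcal/mol, to ωB97M-V/def2-TZVP, 7.7 kcal/mol.

The 93 steps of its class computed alike show -1.6 kcal/mol in the median for that change, eight of ten between -1.9 kcal/mol and -0.6 kcal/mol: this step lies inside that span.

For a next step of this class computed alike: add the class's median to the barrier at B3LYP-D3(BJ)/def2-SVP and allow for 1.0 kcal/mol: in eight of ten or more of these steps the sum lay that near the barrier at ωB97M-V/def2-TZVP.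

On this step itself 9.4 kcal/mol with the median added gives 7.8 kcal/mol, 0.1 kcal/mol from the 7.7 kcal/mol at ωB97M-V/def2-TZVP: within that allowance; without the median added the miss is 1.7 kcal/mol; this step is itself among the 93 steps counted.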